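Let us start with what the forecaster has on the board and what it lacks. It has the two drawings, `[CH2:2]=[CH:4][C@@H:3]([O:5][C:7]#[N:9])c1ccncc1` on the left and `O=C=NC/C=C\c1ccncc1` on the right, the list of bonds that change, and the method. It has seen no energy, no distance and no optimised geometry.

We can read the drawings ourselves. C3 carries the pyridine ring, the vinyl group made of C4 and C2, and the oxygen O5 of the cyanate group. O5 is joined to C7, and C7 is triply bonded to N9. In the product N9 sits on C2, and the oxygen has let go of C3. N9-C2 forms and O5-C3 breaks. C3-C4 and O5-C7 rise to double bonds, C7-N9 drops from a triple to a double bond, and C4-C2 drops to a single bond. The atoms C3, C4, C2, N9, C7 and O5 close a ring of six at the transition state.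

From this the forecaster reasoned that the shift should be an easy one of its kind. It argued that the oxygen leaves readily, that the terminal nitrogen attacks readily, and that the isocyanate product would be strongly stabilised. The forecaster thought the pyridine ring on C3 would help as the carbon-oxygen bond stretches. It also expected the cis alkene of the product to cost something, so that the barrier should not sit at the very bottom of its family. For the geometry, the forecaster pictured breaking and making as both roughly midway. It expected the breaking bond to be somewhat more stretched than the forming bond is shortened, since the oxygen was thought to leave readily and the ring was thought to support C3. The forecaster concluded that the transition state would be central.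

Now we go to the optimised saddle point, which carries a single imaginary frequency of 236i cm-1. We take the forming bond to begin with. At the far end we have N9-C2 at 1.45 Å at the product end of the path, and on the way there the saddle point has N9-C2 at 2.53 Å at the transition state. On that distance, the forecast of 2.10 Å for N9-C2 is 0.43 Å shorter than the calculated value.

Next we look at the bond to oxygen. It starts with O5-C3 at 1.49 Å at the reactant end of the path, and the calculation finds O5-C3 at 2.03 Å at the transition state. The forecast of 2.00 Å for O5-C3 is 0.03 Å shorter than the calculated value and counts as a hit.

Distances are one measure, and bond orders are another. A word on definitions: the bond orders are of Wiberg's kind, in the IAO basis and the charges are IAO charges, at B3LYP-D3(BJ)/def2-SVP. The computed structure shows a bond order of 0.15 for N9-C2 at the transition state and a bond order of 0.34 for O5-C3. Translated into progress, N9-C2 has covered 15% of the way to its product bond order, while O5-C3 has covered 59% of the way to its product bond order. We also note that on average the two forming and breaking bonds stand at 37% of their change in bond order. As to where the saddle point lies between the two ends, the blind forecast that the transition state would be central does not hold: the saddle point is early.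

What remains is the height of the climb, and for that we fix our convention: what follows is electronic energy with zero-point energy at ωB97M-V/def2-TZVP on geometries from B3LYP-D3(BJ)/def2-SVP in the gas phase wherever nothing else is named, with each barrier counted from the reactant at its lowest located minimum. Across the whole step we get a -26.1 kcal/mol reaction energy in electronic energy with zero-point energy between the separate, relaxed molecules of the two sides at ωB97M-V/def2-TZVP//B3LYP-D3(BJ)/def2-SVP in the gas phase. Getting over the top takes an 18.1 kcal/mol barrier in electronic energy with zero-point energy above the reactant at its lowest located minimum at ωB97M-V/def2-TZVP//B3LYP-D3(BJ)/def2-SVP in the gas phase. Set against this number, the blind forecast of 22.0 kcal/mol for the barrier in electronic energy with zero-point energy above the reactant at its lowest located minimum at ωB97M-V/def2-TZVP//B3LYP-D3(BJ)/def2-SVP in the gas phase lies 3.9 kcal/mol over the calculated value.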